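`CC(C)(C)/[CH:3]=[CH:2]\[CH2:5][SiH3:8]>>CC(C)(C)[C@@H:3]([CH:2]=[CH2:5])[SiH3:8]`

`c1ccc(/[CH:3]=[CH:2]\[CH2:5][SiH3:8])cc1>>c1ccc([C@H:3]([SiH3:8])[CH:2]=[CH2:5])cc1`

The two reactions drawn here belong to one class: read from left to right, each is a 1,3-silyl shift of an allylsilane.

In both reactions the reacting atoms are the same four: the silicon Si8 and the three carbons C5, C2 and C3. Each reactant is an allylsilane in which Si8, carrying three hydrogens, is bonded to the methylene carbon C5. C5 is singly bonded to C2, and C2 is doubly bonded to C3, which bears one hydrogen. The Si8-C5 bond breaks and the Si8-C3 bond forms in the same step, so silicon ends at the opposite end of the three-carbon unit. In the drawing, C5-C2 rises to a double bond and C2-C3 drops to a single bond. The one group changed is the substituent on C3: the tert-butyl member carries a tert-butyl group, joined through its quaternary carbon, and the phenyl member carries a phenyl ring, joined through a ring carbon. This group therefore sits directly on an atom that takes up a new bond, and none of its own bonds forms or breaks. Each product is an isomer of its reactant with a terminal vinyl group, C2 and C5. Its C3 bears four different substituents: hydrogen, Si8, C2 and the group, in the one configuration drawn.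

The geometries come from the gas phase for both media; the barriers are given in electronic energy, all of them at B3LYP-D3(BJ)/def2-SVP; gaps of 1.0 kcal/mol or less are left uncalled; the zero of both barriers is the reactant at its lowest located minimum. In the gas phase, the tert-butyl member has a barrier of 52.3 kcal/mol and the phenyl member one of 48.6 kcal/mol: the two lie 3.7 kcal/mol apart, and the phenyl member has the lower barrier. In a conductor-like polarizable continuum model of toluene one finds a barrier of 52.0 kcal/mol for the tert-butyl member and of 48.1 kcal/mol for the phenyl member, a gap of 3.9 kcal/mol with the phenyl member as the lower. Set against the gas phase, the conductor-like model of toluene moves the tert-butyl member's barrier by -0.3 kcal/mol and the phenyl member's by -0.5 kcal/mol; taken as the phenyl member's barrier less the tert-butyl member's, the gap is -3.7 kcal/mol in the gas phase and -3.9 kcal/mol in the conductor-like model of toluene, a move of 0.2 kcal/mol. With 257 pairs of 198 reactions of this class counted, barriers move by 0.6 kcal/mol in the median, gaps by 0.2 kcal/mol, each taken without its sign; in eight of ten pairs the gap moves by 0.5 kcal/mol at most; the order that is called in the gas phase, in 166 pairs, stands in the conductor-like model of toluene in 162, is turned round in none and is too close to call in 4; this pair is among those counted. Where a further pair of the class comes in, the gap in the conductor-like model of toluene is estimated as the gap in the gas phase, plus or minus 0.5 kcal/mol in eight cases of ten; against a gap's 0.2 kcal/mol, a barrier's own median move is 0.6 kcal/mol: twice as much or more; the 0.5 kcal/mol comes from the spread of the gaps' moves and says nothing of the error of the continuum model. Here the gap moves by 0.2 kcal/mol, which is within the allowance of 0.5 kcal/mol; and the order stands: the lower barrier is the phenyl member's in the gas phase and in the conductor-like model of toluene.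

How often such an estimate holds was counted on some computed cases of the class; for further cases it may hold less often.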